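The problem as set: take `C[C:1](C)([OH:9])[C@H:8](O)[C:7](=O)O>>C[C:1](C)([C:7](=O)O)[CH:8](O)[OH:9]`. How high is the barrier of this single step, and which of C8-C7 and C1-C7 is further along at the transition state? For the convention, the level is ωB97M-V/def2-TZVP//B3LYP-D3(BJ)/def2-SVP in the gas phase and the energies are given in electronic energy, unless something else is named; a barrier is counted from the minimum at the reactant end of the path.

I start with the drawing. C1 carries two methyl groups and the hydroxyl oxygen O9. Its neighbour C8 carries a hydroxyl group and the carboxyl carbon C7. In the product the two groups have swapped places. So C8-C7 breaks and C1-C7 forms, while C1-O9 breaks and C8-O9 forms. The reacting atoms C1, C7, C8 and O9 make a ring of four atoms at the transition state. I commit to that and move on.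

What would one expect from the structures alone? The forecaster reasoned that no acid, base or solvent is at hand to ionize a hydroxyl group. It reasoned that the step would therefore run through a neutral saddle point with both migrating groups bridging the central bond. The forecaster judged that neither the carboxyl group nor the hydroxyl group on C8 would stabilise this arrangement strongly, so it expected a climb beyond thermal reach. The forecaster pictured the carboxyl carbon about equally distant from both carbons, with its old bond stretched. It expected the new bond to oxygen to be shorter than that carbon contact, because it thought of oxygen as the smaller atom.

Now the height. The computed path has a 99.7 kcal/mol barrier in electronic energy above the minimum at the reactant end of the path at ωB97M-V/def2-TZVP//B3LYP-D3(BJ)/def2-SVP in the gas phase. On this number, the blind forecast of 65.0 kcal/mol for the barrier in electronic energy above the minimum at the reactant end of the path at ωB97M-V/def2-TZVP//B3LYP-D3(BJ)/def2-SVP in the gas phase lies 34.7 kcal/mol under the calculated value.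

Next, the geometry. The optimised saddle point shows C1-C7 at 2.27 Å and C8-O9 at 2.06 Å and C8-C7 at 2.29 Å and C1-O9 at 2.01 Å at the transition state. The forecast of 2.05 Å for C8-C7 is 0.24 Å shorter than the calculated value. For the bond to oxygen, the forecast of 1.95 Å for C8-O9 is 0.11 Å shorter than the calculated value and counts as a hit.

Last question: how far has each carbon-carbon bond gone? A word on terms: by bond order is meant the Wiberg bond order in the IAO basis, by charge the IAO charge, at B3LYP-D3(BJ)/def2-SVP. For the breaking bond, C8-C7 stands at 79% of its change in bond order at the transition state. For the forming one, C1-C7 stands at 26% of its change in bond order.

Answer: a barrier of 99.7 kcal/mol in electronic energy above the minimum at the reactant end of the path at ωB97M-V/def2-TZVP//B3LYP-D3(BJ)/def2-SVP in the gas phase; C8-C7 further along than C1-C7 at the transition state.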